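What could the forecaster see? Only the drawn step, `C[C@H:2]([C:5]#[CH:7])[OH:6]>>C[CH:2]=[C:5]=[CH:7][OH:6]`, the list of bonds that change, and the kind of calculation asked for. No length, no energy and no bond order of the calculation was at hand.

What do the drawings say by themselves? In the reactant `[CH:7]#[C:5][C@@H:2](C)[OH:6]` the hydroxyl oxygen O6 sits on C2, the carbon that also bears the methyl group and the alkyne carbon C5. In the product `C[CH:2]=[C:5]=[CH:7][OH:6]` the same oxygen sits on C7, the former terminal alkyne carbon. C2-O6 breaks and O6-C7 forms. C5-C7 drops to a double bond and C2-C5 rises to a double bond. The reacting atoms C2, C5, C7 and O6 make a ring of four atoms at the transition state.

How did the forecaster get to a barrier? It reasoned that the three-carbon unit would have to bend considerably for the oxygen to span both ends, and that this bending should be costly. The forecaster thought that an oxygen lone pair could bond to C7 while the old bond at C2 gives way. With no catalyst and no solvent to steady separated charge, it expected a hydroxyl group only weakly bound over the carbon fragment. The methyl group on C2 was expected to take the barrier down slightly. The forecaster argued that the homolytic cost of the propargylic carbon-oxygen bond should cap the barrier from above, and it expected a pure density functional to come in somewhat under that cap.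

What did it expect of the geometry? Both carbon-oxygen contacts should be greatly stretched, in the forecaster's view. The forecaster thought the breaking contact at C2 would be slightly longer than the forming one at C7. It judged that the energy difference between the two sides should push the transition state to neither side, so it guessed a central one.

The energies at B97-D3/def2-mSVP are enthalpies in the gas phase, each side as the set optimised it: the energies and the saddle point come from the data set of Grambow, Pattanaik and Green, which checked that the motion of the imaginary mode fits the bonds that change and reports no path followed down from the saddle point. Ours, at B3LYP-D3(BJ)/def2-SVP on the set's geometries, are the bond orders (Wiberg, IAO basis), the IAO charges and any energy named at that level.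

How long are the two contacts? For the breaking bond, the optimised structures have a C2-O6 distance of 1.43 Å in the reactant and a C2-O6 distance of 1.80 Å at the transition state. On this stretched bond: the forecast of 2.10 Å for C2-O6 came out 0.30 Å too long. The forming bond shows an O6-C7 distance of 1.79 Å, beside an O6-C7 distance of 1.39 Å in the product. The blind forecast of 1.98 Å for O6-C7 at the transition state came out 0.19 Å too long.

How far have the bonds come at the saddle point? In shares of bond order, O6-C7 has made 51% of its change in bond order, and C2-O6 has made 41% of its change in bond order. For the pair, the two forming and breaking bonds have made 46% of their change in bond order on average. As to where the saddle point lies: the blind forecast that the transition state would be central holds: the saddle point is central.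

How do the two sides compare in energy? The calculation finds a -6.7 kcal/mol reaction energy. For the way back there is a 63.3 kcal/mol reverse barrier above the product.

How high is the forward climb? The computed answer is a barrier above the reactant that comes to 56.6 kcal/mol. Against that figure, the blind forecast of 68.0 kcal/mol for the barrier came out 11.4 kcal/mol too high.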